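`C[N:4]=[O:6].C=[C:9](C)[NH2:3]`

Look with me at what has to happen to the bonds. N4-N3 forms, O6-C9 forms, and C9-N3 breaks. The two molecules are `C[N:4]=[O:6]` and `C=[C:9](C)[NH2:3]`, and what comes out is `C=[C:9](C)[O:6][N:4](C)[NH2:3]`. Read the labels off the drawings. In one molecule N4 carries a methyl group and a double bond to O6. In the other molecule C9 holds a methyl group, a methylene end and the amino nitrogen N3. In the product C9 is bonded to O6, and N3 sits on N4. So the amino group has left its carbon for the nitrogen of the other molecule, and the oxygen has taken its place on the carbon. N4-O6 drops to a single bond.

What shape does the saddle point have? The reacting atoms N4, O6, C9 and N3 form a ring of four atoms there. The saddle point and the minima on both sides of it were optimised at B3LYP-D3(BJ)/def2-SVP; every other level is a single point on those structures.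

Now the questions. How high is the barrier for this exchange? And how far does its value depend on the level that you ask? You need a convention for the energies at this point: what follows is electronic energy at B3LYP-D3(BJ)/def2-SVP in the gas phase wherever nothing else is named, with each barrier counted from the separated molecules.

For the climb to the four-membered ring the answer is this: keeping the structures of the saddle point and of the minima on both sides as B3LYP-D3(BJ)/def2-SVP gave them, the barrier in electronic energy above the separated molecules in the gas phase is 59.1 kcal/mol at B3LYP-D3(BJ)/def2-SVP, 64.1 kcal/mol at B3LYP/def2-SVP, 60.4 kcal/mol at M06-2X/def2-TZVP and 60.0 kcal/mol at ωB97M-V/def2-TZVP.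

Next you set each of the other levels against the level of the geometry, in the same order. With the dispersion term left off, in electronic energy in the gas phase, the change from B3LYP-D3(BJ)/def2-SVP to B3LYP/def2-SVP//B3LYP-D3(BJ)/def2-SVP raises the barrier, counted from the separated molecules, by 5.0 kcal/mol. For the second of the three, in electronic energy in the gas phase, the change from B3LYP-D3(BJ)/def2-SVP to M06-2X/def2-TZVP//B3LYP-D3(BJ)/def2-SVP raises the barrier, counted from the separated molecules, by 1.3 kcal/mol. What remains is one level, and there, in electronic energy in the gas phase, the change from B3LYP-D3(BJ)/def2-SVP to ωB97M-V/def2-TZVP//B3LYP-D3(BJ)/def2-SVP moves the barrier, counted from the separated molecules, by 0.9 kcal/mol, which counts as about the same.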